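Notes to self: one saddle point, several levels. Reaction as drawn: `C[C@@H:1]1[O:5][CH:6]=[C:2]1[N+](=O)[O-]>>C/[CH:1]=[C:2](\[N+](=O)[O-])[CH:6]=[O:5]`. Bond bookkeeping: O5-C1 breaks, O5-C6 rises to a double bond, C2-C1 rises to a double bond and C6-C2 drops to a single bond. No bond forms between atoms that were apart; all four changes stay among C1, O5, C6 and C2.

The left side is a four-membered ring, with C1, O5, C6 and C2 in that sequence around it. C1 carries the methyl group and one hydrogen, C2 carries the nitro group, and C6 carries one hydrogen. On the right the ring is gone: C1 and C2 are joined by a double bond, and C2 carries both the nitro group and the carbonyl group made up of C6 and O5. C1 is a stereocentre on the left and an alkene carbon on the right.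

The step drawn here, read from left to right, is a four-electron ring opening of a 2H-oxete.

The saddle point and the minima on both sides were optimised at B3LYP-D3(BJ)/def2-SVP, and each other level here is a single point on those geometries. So what is open? What does going to another level do to the barrier of this one saddle point? How high is the barrier at each level? And what does the reaction energy come to at each?

Convention for these notes: what follows is electronic energy at B3LYP-D3(BJ)/def2-SVP in the gas phase wherever nothing else is named, with each barrier counted from the reactant at its lowest located minimum.

Shifts come first, one level at a time. Start with the level whose name shares its stem with the geometry's own. Going from B3LYP-D3(BJ)/def2-SVP to B3LYP/6-31G(d)//B3LYP-D3(BJ)/def2-SVP, in electronic energy in the gas phase, moves the barrier, counted from the reactant at its lowest located minimum, by 0.3 kcal/mol, which counts as about the same. The next name on my list is a different functional on a different basis set. Going from B3LYP-D3(BJ)/def2-SVP to M06-2X/def2-TZVP//B3LYP-D3(BJ)/def2-SVP, in electronic energy in the gas phase, raises the barrier, counted from the reactant at its lowest located minimum, by 5.8 kcal/mol. Then a third functional, on the geometry's own basis set. Going from B3LYP-D3(BJ)/def2-SVP to ωB97X-D/def2-SVP//B3LYP-D3(BJ)/def2-SVP, in electronic energy in the gas phase, raises the barrier, counted from the reactant at its lowest located minimum, by 4.7 kcal/mol. Same functional again, now with the basis set that the second of these levels used. Going from B3LYP-D3(BJ)/def2-SVP to ωB97X-D/def2-TZVP//B3LYP-D3(BJ)/def2-SVP, in electronic energy in the gas phase, raises the barrier, counted from the reactant at its lowest located minimum, by 3.6 kcal/mol.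

Now the barriers themselves, in that same order of levels, with the geometry's own level at the head. The barrier in electronic energy above the reactant at its lowest located minimum in the gas phase, always with the saddle point and the minima on both sides as optimised at B3LYP-D3(BJ)/def2-SVP, comes to 19.0 kcal/mol at B3LYP-D3(BJ)/def2-SVP, 19.3 kcal/mol at B3LYP/6-31G(d), 24.8 kcal/mol at M06-2X/def2-TZVP, 23.7 kcal/mol at ωB97X-D/def2-SVP and 22.6 kcal/mol at ωB97X-D/def2-TZVP.

Last question, the two ends of the step against each other. The calculation gives a reaction energy of -24.8 kcal/mol in electronic energy between the separate, relaxed molecules of the two sides at B3LYP-D3(BJ)/def2-SVP in the gas phase. The next name on the list brings a reaction energy of -23.0 kcal/mol in electronic energy between the separate, relaxed molecules of the two sides at B3LYP/6-31G(d)//B3LYP-D3(BJ)/def2-SVP in the gas phase. Then comes a reaction energy of -21.4 kcal/mol in electronic energy between the separate, relaxed molecules of the two sides at M06-2X/def2-TZVP//B3LYP-D3(BJ)/def2-SVP in the gas phase. Third on the list of single points stands a reaction energy of -21.8 kcal/mol in electronic energy between the separate, relaxed molecules of the two sides at ωB97X-D/def2-SVP//B3LYP-D3(BJ)/def2-SVP in the gas phase. The final entry is a reaction energy of -20.8 kcal/mol in electronic energy between the separate, relaxed molecules of the two sides at ωB97X-D/def2-TZVP//B3LYP-D3(BJ)/def2-SVP in the gas phase.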